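Two bonds have to change in `F[B-:8](F)([CH2:7][CH:6]=[CH2:4])[N+:3](CC1OCCO1)=[CH2:2]>>F[B:8](F)[N:3](CC1OCCO1)[CH2:2][CH2:4][CH:6]=[CH2:7]`: C4-C2 forms and C7-B8 breaks. The step drawn here, read from left to right, is a transfer of the allyl group from boron to the imine carbon within the adduct of an allylborane with an imine, over a ring of six, giving an aminoborane. The reactant is one neutral molecule with two formal charges, negative on B8 and positive on N3. Its allyl group is held to B8 through the methylene carbon C7, and the double bond of that group lies between C6 and C4, with C4 as its methylene end. The carbon that receives the allyl group, C2, is the methylene end of the double bond to N3, and it carries hydrogen atoms alone. The allyl group has hydrogen atoms alone on C7, C6 and C4. Beyond that group, B8 carries two fluorine atoms. N3 carries a methylene group that links it to a dioxolane ring. That ring holds two oxygen atoms and three carbon atoms. Across the step, N3-C2 drops to a single bond, C4-C6 drops to a single bond and C6-C7 rises to a double bond. The product, `[CH2:7]=[CH:6][CH2:4][CH2:2][N:3](CC1OCCO1)[B:8](F)F`, is a neutral molecule with formal charges on neither B8 nor N3, and B8 has three bonds in it. Its chain runs from N3 through C2, C4 and C6 to C7, and C7 is the methylene end of a terminal double bond. The level is B3LYP-D3(BJ)/def2-SVP in the gas phase, for geometries and harmonic frequencies too; each reaction energy is the difference between the reactant and the product, each at its lowest located minimum: what the product side has, less what the reactant side has; throughout this class one molecule becomes another; free energies are for ideal gases at 298.15 K, each species at 1 atm; the entropy term of a correction is minus that temperature times the change of entropy, so a loss of entropy gives it a plus sign. A correction of +3.2 kcal/mol leads from this step's reaction energy of -25.5 kcal/mol in electronic energy to -22.3 kcal/mol in free energy. The number of molecules stays the same, so translation and nearly all rotation carry over: the entropy term alone comes to +1.5 kcal/mol; the remaining +1.7 kcal/mol of the correction comes from zero-point energy and thermal enthalpy. Across all classes, over 17,607 computed steps in which one molecule becomes another (none larger than 26 non-hydrogen atoms), +0.1 kcal/mol is the median correction, and from -1.6 kcal/mol to +3.1 kcal/mol lie four in five; where no class is known, the rule by the count of molecules adds nothing to the electronic reaction energy; keep a margin of 3.0 kcal/mol. Taken by itself, this class has 192 counted steps with a median correction of +1.5 kcal/mol, and +0.5 kcal/mol to +2.6 kcal/mol holds four in five; the step told here stands over that range. The class's rule gives a further step's reaction energy in free energy as its electronic reaction energy plus 1.5 kcal/mol, and its margin is 1.1 kcal/mol (how far that range reaches from its median: at least four in five of the counted steps stay within that margin); the margins told here describe the correction's spread, not the reaction energy's accuracy; a class whose margin is over half of its median (1.1 kcal/mol on 1.5 kcal/mol) settles the correction's sign in four cases of five and leaves its size between +0.5 kcal/mol and +2.6 kcal/mol: the sign carries over, the amount does not. Worked on this step, the rule by the count of molecules keeps -25.5 kcal/mol; the calculation has -22.3 kcal/mol; the two lie 3.2 kcal/mol apart, outside the count's margin of 3.0 kcal/mol. By the class's median, -25.5 kcal/mol plus 1.5 kcal/mol, the estimate for this step is -24.0 kcal/mol: a gap of 1.7 kcal/mol to the computed -22.3 kcal/mol, outside the class's margin of 1.1 kcal/mol; on this step the class's rule is the closer of the two.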